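I start with the drawing: `C[C@@:1]1(Oc2ccccc2)[CH:6]=[CH:9][C:4]1=O>>C/[C:1](Oc1ccccc1)=[CH:6]/[CH:9]=[C:4]=O`. C1 carries a methyl group and a phenoxy group. C4, bonded to C1, is the carbonyl carbon. The reactant holds a four-membered ring. Its atoms, in order, are C1, C6, C9 and C4. C6 and C9 share the ring double bond, and each carries one hydrogen. As drawn, from left to right, this step is an electrocyclic ring opening of a cyclobutenone to a vinylketene.

Now I go through the bonds. C4-C1 breaks. It is a single bond between the carbon with the two substituents and the carbonyl carbon. C6-C1 rises to a double bond. C9-C6 drops to a single bond. C4-C9 rises to a double bond, so C4 ends up doubly bonded to both C9 and the oxygen.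

That leaves me with open questions. How stretched is C4-C1 at the saddle point? How far have the neighbouring ring bonds moved by then? Does charge collect at either end of the breaking bond? How high is the climb, and where does the step end?

I take the breaking bond now. The calculation starts from a C4-C1 distance of 1.59 Å at the reactant end of the path and arrives at a C4-C1 distance of 2.11 Å at the transition state. I need a yardstick for bond change. By bond order is meant the Wiberg bond order in the IAO basis, by charge the IAO charge, at B3LYP-D3(BJ)/def2-SVP. The saddle point has a bond order of 0.40 for C4-C1 at the transition state. C4-C1 has covered 58% of the way to its product bond order. Next I turn to the ring bonds. The same structure shows a bond order of 1.34 for C4-C9, a bond order of 1.28 for C6-C1 and a bond order of 1.43 for C9-C6.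

Where does that place the saddle point between reactant and product? This is a central transition state. Is there a pause on the way? The path has a single stage.

Now the charges, each end against itself. I find C4 with a charge of 0.35 e at the reactant end of the path, then C4 with a charge of 0.36 e at the transition state. At the other end I find C1 with a charge of 0.18 e at the reactant end of the path, then C1 with a charge of 0.14 e at the transition state.

I am ready for the height. Unless something else is named, barriers are counted from the reactant at its lowest located minimum and given in electronic energy, in the gas phase, at ωB97M-V/def2-TZVP//B3LYP-D3(BJ)/def2-SVP. The calculation gives a barrier of 37.2 kcal/mol in electronic energy above the reactant at its lowest located minimum at ωB97M-V/def2-TZVP//B3LYP-D3(BJ)/def2-SVP in the gas phase. How does this number stand across methods? Level after level on the same structures (the saddle point and the minima on both sides, from B3LYP-D3(BJ)/def2-SVP), the barrier in electronic energy above the reactant at its lowest located minimum in the gas phase reads 33.4 kcal/mol at B3LYP-D3(BJ)/def2-SVP, 34.6 kcal/mol at B3LYP/6-31G(d), 37.7 kcal/mol at M06-2X/6-31G(d), 36.0 kcal/mol at PBE0-D3(BJ)/def2-SVP and 37.2 kcal/mol at ωB97M-V/def2-TZVP. What about a continuum of acetonitrile? Going from the gas phase to the SMD (solvation model based on density) continuum model of acetonitrile at B3LYP-D3(BJ)/def2-SVP, in electronic energy, raises the barrier, counted from the reactant at its lowest located minimum, by 1.1 kcal/mol. Last, I look at the end of the step. It closes with a reaction energy of -7.2 kcal/mol in electronic energy between the reactant and the product, each at its lowest located minimum at ωB97M-V/def2-TZVP//B3LYP-D3(BJ)/def2-SVP in the gas phase.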